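`[BH3-:5][NH3+:1].CS(=O)(=O)/[N:6]=[CH:2]/C`

Four bonds carry this reaction: H1-N6 and H5-C2 form, while H1-N1 and B5-H5 break. The whole change is written as `[BH3-:5][NH3+:1].CS(=O)(=O)/[N:6]=[CH:2]/C>>[BH2:5][NH2:1].CS(=O)(=O)[NH:6][CH2:2]C`. In the first reactant, `[BH3-:5][NH3+:1]`, a boron atom with a formal negative charge is bonded to a nitrogen atom with a formal positive charge; H5 sits on B5 and H1 sits on N1. In the second reactant, `CS(=O)(=O)/[N:6]=[CH:2]/C`, N6 bears the methylsulfonyl group and is doubly bonded to C2, which bears a methyl group and one hydrogen. The products are `[BH2:5][NH2:1]` and `C[CH2:2][NH:6]S(C)(=O)=O`. As drawn, C2-N6 drops to a single bond, and the formal charges on boron and nitrogen are gone in the product that keeps B5 and N1.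

Two hydrogen atoms thus pass from one molecule to the other, each leaving one atom and arriving at another. Several questions are open. Where along the path does the transition state lie? How far has each of the four bonds changed there? Does the transfer of H1 from N1 to N6 proceed as one event, or is the old bond given up apart from the making of the new one? How high is the barrier?

Two conventions are needed for the walk along the path. On the bonds, by bond order is meant the Wiberg bond order in the IAO basis, by charge the IAO charge. On the energies, barriers are counted from the complex of the two partners; unless something else is named they are given in electronic energy, in the gas phase, at B3LYP-D3(BJ)/def2-SVP.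

The walk starts at the reactant end, where the things to look at are the two contacts between the molecules, from H1 to N6 and from H5 to C2, and the two bonds that still hold these hydrogens. In the calculation, at 2% of the stretch of the path in which the bonds change the electronic energy at B3LYP-D3(BJ)/def2-SVP in the gas phase is 3.2 kcal/mol above the complex of the two partners, with H1-N6 at 2.03 Å (bond order 0.05), H5-C2 at 2.03 Å (0.07), H1-N1 at 1.03 Å (0.85), B5-H5 at 1.23 Å (0.89).

The next place to inspect is the top of the energy profile, with the same four distances and bond orders in view. The position of H5 between B5 and C2 is one thing to read there, the position of H1 between N1 and N6 the other. The computed path shows that at 43% of that stretch the energy is 8.6 kcal/mol, with H1-N6 at 1.67 Å (bond order 0.18), H5-C2 at 1.39 Å (0.41), H1-N1 at 1.08 Å (0.72), B5-H5 at 1.36 Å (0.52).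

This answers where the saddle point lies and how the four bonds stand at it. The height of the path at that point is a barrier in electronic energy above the complex of the two partners at B3LYP-D3(BJ)/def2-SVP in the gas phase that comes to 8.6 kcal/mol. A second energy evaluation on the same geometries gives a barrier in electronic energy above the complex of the two partners at ωB97M-V/def2-TZVP//B3LYP-D3(BJ)/def2-SVP in the gas phase that comes to 12.5 kcal/mol.

There remains the question about H1 and its two nitrogen partners. On this the calculation is definite: along the path H1-N6 and H1-N1 change together.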